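`Fc1ccc(/[CH:3]=[CH:4]\[CH2:2][O:6][C:9]#[N:7])cc1>>Fc1ccc([C@@H:3]([N:7]=[C:9]=[O:6])[CH:4]=[CH2:2])cc1`

`CC(C)O/[CH:3]=[CH:4]\[CH2:2][O:6][C:9]#[N:7]>>CC(C)O[C@@H:3]([CH:4]=[CH2:2])[N:7]=[C:9]=[O:6]`

The pair shown is made of two reactions of a single class: from left to right as drawn, a [3,3]-sigmatropic rearrangement of an allylic cyanate or thiocyanate to an isocyanate or isothiocyanate each time.

The 4-fluorophenyl member and the isopropoxy member share the same reacting atoms, linked in the same sequence. On the left-hand side of each reaction stands an allylic cyanate: the chain runs C3, C4, C2, O6, C9, N7, with the cyanate group on the methylene carbon C2. On the right-hand side stands an allylic isocyanate: the isocyanate group is joined through N7 to C3, and C3 also carries a vinyl group made of C4 and C2.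

The new bond is N7-C3, and O6-C2 is lost. C2-C4 rises to a double bond. C4-C3 drops to a single bond. C9-O6 rises to a double bond. N7-C9 is triple on the left-hand side and double on the right-hand side.

The one changed group is the substituent on C3: a 4-fluorophenyl ring in the 4-fluorophenyl member, an isopropoxy group in the isopropoxy member. On both sides of each reaction it sits directly on C3, an atom whose bonds change. The ring is joined to C3 through a ring carbon, with the fluorine on the opposite ring carbon. The isopropoxy group is joined to C3 through its own oxygen, which is separate from O6.

A difference of 1.0 kcal/mol or less is too close to call; above that, the lower reaction energy is the more negative or less positive one; right-hand side less left-hand side, taken between the reactant and the product, each at its lowest located minimum: that is either member's reaction energy; structures are not part of the comparison: reactants and products are those of B3LYP-D3(BJ)/def2-SVP, and so are the harmonic frequencies; the four reaction energies are computed at B3LYP-D3(BJ)/def2-SVP for the gas phase; the zero-point-corrected energy of a molecule is its electronic energy together with what its harmonic vibrations hold at absolute zero.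

In electronic energy, -27.6 kcal/mol is computed as the reaction energy of the 4-fluorophenyl member, -25.0 kcal/mol as that of the isopropoxy member; the difference comes to 2.6 kcal/mol, and the lower value belongs to the 4-fluorophenyl member.

For the reaction energy in the zero-point-corrected energy the calculation returns -28.0 kcal/mol for the 4-fluorophenyl member and -25.2 kcal/mol for the isopropoxy member: the 4-fluorophenyl member is lower in reaction energy by 2.8 kcal/mol.

The difference, the isopropoxy member's reaction energy less the 4-fluorophenyl member's, is itself a reaction energy: that of a formal exchange, the isopropoxy member's reaction run forwards and the 4-fluorophenyl member's run backwards.

Between electronic energy and the zero-point-corrected energy the shifts in reaction energy are -0.4 kcal/mol for the 4-fluorophenyl member, -0.2 kcal/mol for the isopropoxy member: the difference goes from +2.6 kcal/mol to +2.8 kcal/mol, a change of 0.2 kcal/mol.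

In this class, where 205 pairs of 147 reactions are counted, a reaction energy shifts by 0.4 kcal/mol in the median, a difference by 0.2 kcal/mol (sizes only); eight in ten differences change by 0.4 kcal/mol at most; a lower member is named in electronic energy in 151 pairs; in the zero-point-corrected energy that member stays lower in 148, gives way in none, and the call is too close in 3; that count includes this pair.

If the pair is a new one of this class, the difference in electronic energy serves as the estimate in the zero-point-corrected energy, to within 0.4 kcal/mol eight times out of ten; the lower member stays the lower in 148 of 151 pairs that can be ranked; the 0.2 kcal/mol of a difference compares with 0.4 kcal/mol for a reaction energy on its own: at least double; the accuracy of the harmonic treatment is not what these counts test.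

Carried over unchanged, this pair's difference would be off by 0.2 kcal/mol, within the 0.4 kcal/mol allowed; the 4-fluorophenyl member stays the lower member, in electronic energy and in the zero-point-corrected energy.

How often such an estimate holds was counted on some computed cases of the class; for further cases it may hold less often.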